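I start with the drawing: `COC(=O)C[N+:2](=[CH2:5])[C-:3](C)[CH:4]=[C:6](C)[CH3:9]>>COC(=O)C[N:2]([CH3:5])/[C:3](C)=[CH:4]\[C:6](C)=[CH2:9]`. N2 carries a methylene arm that ends in the ester group, and it is doubly bonded to C5, a methylene end. N2 also bonds to C3. C3 has a formal minus charge and a methyl group, and it is joined to C4. C4 is a vinyl carbon, doubly bonded to C6. C6 holds two methyl groups, and one of them is C9. H9 sits on C9.

As drawn, from left to right, this step is a [1,6] shift of hydrogen from a methyl group, cis to the dipole on the far carbon of the vinyl group, to the methylene end of a vinyl azomethine ylide, giving an N-methyl-1-aminodiene.

So H9 must leave C9 and arrive on C5. H9-C5 forms. H9-C9 breaks. N2-C5 drops to a single bond. C6-C4 drops to a single bond. C4-C3 rises to a double bond. C9-C6 rises to a double bond.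

Now the saddle point. How long are the two bonds to H9 there? The optimised structure has lengths of 1.56 Å for H9-C5 and 1.25 Å for H9-C9 at the transition state. For scale, the calculation has an H9-C9 distance of 1.12 Å at the reactant end of the path and an H9-C5 distance of 1.11 Å at the product end of the path.

I need a measure of progress. By bond order is meant the Wiberg bond order in the IAO basis, by charge the IAO charge, at B3LYP-D3(BJ)/def2-SVP. How far has each bond come? H9-C5 stands at 28% of its change in bond order at the transition state, and H9-C9 stands at 30% of its change in bond order. Is one of them ahead? At the transition state, H9-C9 and H9-C5 are about equally far along.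

Where does that put the saddle point on the path? This is an early transition state. How many stages are there? The path has a single stage.

What charge does H9 carry on its way across? I set H9 with a charge of 0.13 e at the reactant end of the path beside H9 with a charge of 0.14 e at the transition state.

Now the energies. The level is ωB97M-V/def2-TZVP//B3LYP-D3(BJ)/def2-SVP in the gas phase, the energies are given in electronic energy and a barrier is counted from the minimum at the reactant end of the path, unless something else is named. How high is the climb? The calculation gives a barrier of 4.2 kcal/mol at ωB97M-V/def2-TZVP//B3LYP-D3(BJ)/def2-SVP in the gas phase, in electronic energy, above the minimum at the reactant end of the path. Where does the step end? It ends with a reaction energy of -31.6 kcal/mol at ωB97M-V/def2-TZVP//B3LYP-D3(BJ)/def2-SVP in the gas phase, in electronic energy, between the minima at the two ends of the path.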